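Let's read this one together, class, straight from the drawing: `CC(C)(c1cc(F)cc(F)c1)[C:3]#[CH:5].C[B:2](Cl)[Cl:8]>>CC(C)(c1cc(F)cc(F)c1)/[C:3](=[CH:5]/[B:2](C)Cl)[Cl:8]`. Start with what sits on the reacting atoms. C5 is the end carbon of the alkyne, and it carries a hydrogen. C3, its neighbour across the triple bond, carries a carbon that bears two methyl groups and a phenyl ring with two fluorine atoms. On the other molecule, B2 carries a methyl group and two chlorine atoms, and Cl8 is one of those chlorine atoms. Partner A is `[CH:5]#[C:3]C(C)(C)c1cc(F)cc(F)c1`, which bears C3 and C5, and partner B is `C[B:2](Cl)[Cl:8]`, which bears B2 and Cl8.

As drawn, from left to right, this step is a haloboration of an alkyne, boron and the halogen adding to one side over four centres.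

What has to change? C5-B2 forms, C3-Cl8 forms and B2-Cl8 breaks. In the product, C5-C3 is drawn as a double bond. Now you have questions to put to the transition state. How far has each bond come? Which partner gives electrons? How high is the climb, and where does the step end?

Take the geometry. The optimised saddle point has C5-B2 at 1.69 Å and C3-Cl8 at 2.52 Å and B2-Cl8 at 1.97 Å at the transition state. What are the end points for comparison? The bond that breaks starts from B2-Cl8 at 1.76 Å at the reactant end of the path. The new bonds end with C5-B2 at 1.55 Å at the product end of the path and C3-Cl8 at 1.76 Å.

To say how far each bond has come, you need a yardstick: the charges are IAO charges and the bond orders are of Wiberg's kind, in the IAO basis, at B3LYP-D3(BJ)/def2-SVP. C5-B2 stands at 65% of its change in bond order at the transition state. C3-Cl8 stands at 19% of its change in bond order, and B2-Cl8 stands at 37% of its change in bond order. Which bond is out in front? At the transition state, C5-B2 is further along than C3-Cl8, and C5-B2 is further along than B2-Cl8 at the transition state. And the link between the two alkyne carbons? There you find a bond order of 2.16 for C5-C3 at the transition state. Where on the path are we? The three forming and breaking bonds have made 40% of their change in bond order on average, and the transition state is central.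

Which way do the electrons go? Compare the frontier orbitals of the two partners: the gap from the HOMO of partner B to the LUMO of partner A at B3LYP-D3(BJ)/def2-SVP, 7.7 eV, is larger than the gap from the HOMO of partner A to the LUMO of partner B at B3LYP-D3(BJ)/def2-SVP, 5.8 eV. In the calculation, partner A has given up 0.36 e of charge at the transition state, and partner B has taken up 0.36 e of charge at the transition state. Where does it show on the atoms? You begin with C3 with a charge of -0.03 e at the reactant end of the path and Cl8 with a charge of -0.06 e. Next come C3 with a charge of 0.21 e at the transition state and Cl8 with a charge of -0.23 e.

Now the energies. What follows is electronic energy at PBE0-D3(BJ)/def2-TZVP on geometries from B3LYP-D3(BJ)/def2-SVP in the gas phase, with each barrier counted from the separated molecules, wherever nothing else is named. The step has a barrier that comes to 9.3 kcal/mol in electronic energy above the separated molecules at PBE0-D3(BJ)/def2-TZVP//B3LYP-D3(BJ)/def2-SVP in the gas phase. And where does it end? The calculation closes the step with a -21.6 kcal/mol reaction energy in electronic energy between the separate, relaxed molecules of the two sides at PBE0-D3(BJ)/def2-TZVP//B3LYP-D3(BJ)/def2-SVP in the gas phase.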